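`C[C:1]#[CH:8].C[B:5](Cl)[Cl:7]`

We have two bonds to make and one to break: C1-B5 forms, C8-Cl7 forms and B5-Cl7 breaks, all in the step on our board, `C[C:1]#[CH:8].C[B:5](Cl)[Cl:7]>>C/[C:1](=[CH:8]/[Cl:7])[B:5](C)Cl`. As drawn, from left to right, this step is a haloboration of an alkyne, boron and the halogen adding to one side over four centres. Partner A is `[CH:8]#[C:1]C`, which bears C1 and C8, and partner B is `C[B:5](Cl)[Cl:7]`, which bears B5 and Cl7. Let us read the neighbourhood of the reacting atoms. C1 carries a methyl group and C8 carries a hydrogen. B5 carries a methyl group and a second chlorine besides Cl7. C1-C8 is drawn triple on the left of the arrow and double on the right.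

Several things are open on this board. Which partner hands charge to the other? How far has each of the three bonds come at the transition state? Does the chlorine leave boron and reach carbon in concert, or does one of those two changes run on its own? And how high is the climb? Let us take these in turn.

We begin with the electrons. The gap from the HOMO of partner A to the LUMO of partner B at B3LYP-D3(BJ)/def2-SVP, 6.2 eV, is smaller than the gap from the HOMO of partner B to the LUMO of partner A at B3LYP-D3(BJ)/def2-SVP, 9.7 eV. Bond orders are Wiberg bond orders in the IAO basis and charges are IAO charges, at B3LYP-D3(BJ)/def2-SVP. Tracing the charge across, we see that partner A has given up 0.29 e of charge at the transition state. On the atoms that meet, C8 carries -0.24 e on C8 at the reactant end of the path and then 0.00 e on C8 at the transition state. Cl7 carries -0.07 e on Cl7 at the reactant end of the path and then -0.18 e on Cl7 at the transition state.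

Now we draw the saddle point. The optimised structure has C1-B5 at 1.71 Å and C8-Cl7 at 2.39 Å and B5-Cl7 at 1.98 Å. The bond we are breaking sets off with B5-Cl7 at 1.77 Å at the reactant end of the path. The two new bonds finish with C1-B5 at 1.57 Å at the product end of the path and C8-Cl7 at 1.74 Å.

How far has each bond come? C1-B5 stands at 61% of its change in bond order at the transition state. C8-Cl7 stands at 27% of its change in bond order, and B5-Cl7 stands at 37% of its change in bond order. C1-B5 is further along than C8-Cl7 at the transition state, and at the transition state, C1-B5 is further along than B5-Cl7. The transition state is central, and on average the three forming and breaking bonds stand at 42% of their change in bond order at the transition state.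

Which bond does the motion over the top stretch? The saddle point has a single imaginary frequency of 295i cm-1, and of the stretching of the three forming and breaking bonds in the imaginary mode, C8-Cl7 makes up 60%. For the chlorine on its way across, along the path C8-Cl7 and B5-Cl7 change together, and the path runs in one stage.

That leaves the climb. Unless something else is named, an energy here is an electronic energy at ωB97X-D/def2-SVP on geometries from B3LYP-D3(BJ)/def2-SVP in the gas phase and a barrier is counted from the complex of the two partners. The calculation gives a 23.1 kcal/mol barrier in electronic energy above the complex of the two partners at ωB97X-D/def2-SVP//B3LYP-D3(BJ)/def2-SVP in the gas phase. For the whole step it finds a -10.5 kcal/mol reaction energy in electronic energy between the minima at the two ends of the path at ωB97X-D/def2-SVP//B3LYP-D3(BJ)/def2-SVP in the gas phase.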